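Methanol, `[CH3:1][OH:6]`, carries three hydrogens on C1 and one on O6, while the imine `C/[N:4]=[CH:9]/CC(C)C` bears a hydrogen and an isobutyl group on C9 and a methyl group on N4. The labelled reaction is `[CH3:1][OH:6].CC(C)C/[CH:9]=[N:4]/C>>[CH2:1]=[O:6].CC(C)C[CH2:9][NH:4]C`. The step drawn here, read from left to right, is an uncatalysed transfer of two hydrogens from an alcohol to an imine. H1 passes from C1 to C9: the H1-C1 bond breaks and the H1-C9 bond forms. H6 passes from O6 to N4: the O6-H6 bond breaks and the H6-N4 bond forms. C1-O6 rises to a double bond, which gives formaldehyde, `[CH2:1]=[O:6]`. C9-N4 drops to a single bond, which gives the amine `C[NH:4][CH2:9]CC(C)C`, in which C9 is a methylene carbon carrying the isobutyl group and N4 carries the former H6 and the methyl group. The geometries are those optimised in the gas phase, and a solvent model enters by single-point energies on them; all barriers rest on electronic energies from B3LYP-D3(BJ)/def2-SVP; each barrier stands above the separated molecules. For this step a barrier of 19.4 kcal/mol in the gas phase stands beside one of 20.1 kcal/mol in a conductor-like polarizable continuum model of toluene: a change of +0.7 kcal/mol. Across the 167 steps counted in this class, the median shift of the barrier is +0.8 kcal/mol; eight of ten lie between +0.4 kcal/mol and +1.1 kcal/mol; this step belongs to those counted and lies within that span. If a further step of this class is in question, add 0.8 kcal/mol to the value in the gas phase, and the result estimates that step's barrier in the conductor-like model of toluene; that estimate has a margin of 0.4 kcal/mol (so far does the span reach from its median); that margin is on the change of medium alone. For the step at hand, 19.4 kcal/mol plus 0.8 kcal/mol gives 20.2 kcal/mol; in the conductor-like model of toluene the calculation finds 20.1 kcal/mol; the two lie 0.1 kcal/mol apart, inside the margin; had nothing been added, 0.7 kcal/mol would lie between the two. This step's gas-phase barrier is better taken from ωB97M-V/def2-TZVP, which on the same geometries gives 30.3 kcal/mol.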